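Bonds to make and break in `C=C(C(=O)OC)/[CH:7]=[CH:4]\[CH:3]=[CH:5]/[CH2:9]CC>>C=C(C(=O)OC)[CH2:7]/[CH:4]=[CH:3]\[CH:5]=[CH:9]\CC`: H9-C9 breaks and H9-C7 forms. H9 starts on C9, the chain carbon that carries the ethyl group, and ends on C7, the chain carbon attached to the alkene carbon that bears the ester group. Between them lie C5, C3 and C4. The double bonds move as well. As drawn, C4-C7 drops to a single bond, C3-C4 rises to a double bond, C5-C3 drops to a single bond and C9-C5 rises to a double bond. The ester group and its methylene end are drawn alike on both sides.

The step drawn here, read from left to right, is a [1,5]-sigmatropic hydrogen shift.

What is open? How high is the saddle point above the reactant? From which starting point is that height counted, and how far does the number move when the starting point moves? How far does it move when the geometries stay and only the level of the energy changes? And where does the step end, compared with where it began?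

For the energies, what follows is electronic energy at ωB97M-V/def2-TZVP on geometries from B3LYP-D3(BJ)/def2-SVP in the gas phase wherever nothing else is named, with each barrier counted from the reactant at its lowest located minimum. The shift of H9 meets a 37.2 kcal/mol barrier in electronic energy above the reactant at its lowest located minimum at ωB97M-V/def2-TZVP//B3LYP-D3(BJ)/def2-SVP in the gas phase.

Now the starting point. The minimum at the reactant end of the path is a starting point of its own, and the same saddle point then has a 36.4 kcal/mol barrier in electronic energy above the minimum at the reactant end of the path at ωB97M-V/def2-TZVP//B3LYP-D3(BJ)/def2-SVP in the gas phase.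

Next the level, with the structures kept and only the energy method swapped. The barrier in electronic energy above the reactant at its lowest located minimum in the gas phase, always with the saddle point and the minima on both sides as optimised at B3LYP-D3(BJ)/def2-SVP, comes to 33.9 kcal/mol at B3LYP-D3(BJ)/def2-SVP, 37.1 kcal/mol at M06-2X/6-311+G(d,p), 37.5 kcal/mol at M06-2X/def2-TZVP, 32.7 kcal/mol at PBE0-D3(BJ)/def2-TZVP and 37.2 kcal/mol at ωB97M-V/def2-TZVP.

How does each of these look against the level on which the geometries were optimised? Set against B3LYP-D3(BJ)/def2-SVP, M06-2X/6-311+G(d,p)//B3LYP-D3(BJ)/def2-SVP raises the barrier, counted from the reactant at its lowest located minimum, by 3.2 kcal/mol, both in electronic energy in the gas phase. Next, set against B3LYP-D3(BJ)/def2-SVP, M06-2X/def2-TZVP//B3LYP-D3(BJ)/def2-SVP raises the barrier, counted from the reactant at its lowest located minimum, by 3.6 kcal/mol, both in electronic energy in the gas phase. In the other direction, set against B3LYP-D3(BJ)/def2-SVP, PBE0-D3(BJ)/def2-TZVP//B3LYP-D3(BJ)/def2-SVP lowers the barrier, counted from the reactant at its lowest located minimum, by 1.2 kcal/mol, both in electronic energy in the gas phase.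

Last, the other end of the path. The calculation has a reaction energy in electronic energy between the minima at the two ends of the path at B3LYP-D3(BJ)/def2-SVP in the gas phase that comes to -0.5 kcal/mol. The step ends with a reaction energy in electronic energy between the minima at the two ends of the path at ωB97M-V/def2-TZVP//B3LYP-D3(BJ)/def2-SVP in the gas phase that comes to -1.1 kcal/mol.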